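What could be seen beforehand, and what could not? The forecaster had the two structures, `C[C:3](=[O:8])[C:4](C)(O)[O:1]O` and `C[C:3]1([O:1]O)[O:8][C:4]1(C)O`, and the list of bonds that change. It had no geometry of the saddle point and no energy.

The drawings alone say this much. C3 is a ketone carbon, doubly bonded to O8 and carrying a methyl group. Its neighbour C4 carries a methyl group, a hydroxyl group and the hydroperoxy group, attached through O1. In the product the hydroperoxy group stands on C3, and O8 bridges C3 and C4 in a ring of three atoms. So C3-O1 forms, C4-O8 forms, C4-O1 breaks, and C3-O8 drops to a single bond. The four reacting atoms make up a ring of four in the transition state.

What did the forecaster make of this? The forecaster pictured O1 bridging the two carbons while O8 would close its own small ring on the same carbon-carbon edge. It reasoned that an oxygen bearing a further oxygen should migrate poorly. It thought that the hydroxyl and methyl groups on C4 would give only mild help. The forecaster judged that the product should lie above the open ketone, and it concluded that the barrier would be large. From the same argument it expected a transition state that looks like the product. For the bridging oxygen it expected both partial bonds to be long. It guessed that C3-O1 would be the longer of the two, since in the forecaster's view this bond would still have to contract from a nonbonded approach while C4-O1 would have stretched only a little.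

Where do the atoms stand at the saddle point? The breaking bond starts from a C4-O1 distance of 1.43 Å at the reactant end of the path. The calculation gives lengths of 1.54 Å for C3-O1 and 2.24 Å for C4-O8 and 2.32 Å for C4-O1 at the transition state. For the two ends still to be reached, the calculation gives a C3-O1 distance of 1.40 Å at the product end of the path and a C4-O8 distance of 1.46 Å.

Distances are one gauge; how far has each bond changed? A convention is needed here: by bond order is meant the Wiberg bond order in the IAO basis, by charge the IAO charge, at B3LYP-D3(BJ)/def2-SVP. The calculation finds that C4-O1 has covered 89% of the way to its product bond order at the transition state, and that C3-O1 has covered 74% of the way to its product bond order. For the ring closure, C4-O8 has covered 19% of the way to its product bond order. The carbonyl bond appears as C3-O8 with a bond order of 1.24. Over the whole set, on average the three forming and breaking bonds stand at 61% of their change in bond order.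

In which sequence do the bonds move? According to the calculation, along the path C4-O1 changes before C3-O1, and along the path C4-O8 lags behind C3-O1. Is there a resting point in between? The calculation says that the path runs in one stage.

Where does the charge go while the ring is still open? On the carbonyl oxygen the calculation gives a charge of -0.39 e on O8 at the reactant end of the path and then a charge of -0.63 e on O8 at the transition state.

Is the stationary point a proper saddle? It has a single imaginary frequency of 224i cm-1.

How high is it? For the energies, the level is ωB97M-V/def2-TZVP//B3LYP-D3(BJ)/def2-SVP in the gas phase and the energies are given in electronic energy, unless something else is named; a barrier is counted from the minimum at the reactant end of the path. The calculation gives a barrier of 46.9 kcal/mol in electronic energy above the minimum at the reactant end of the path at ωB97M-V/def2-TZVP//B3LYP-D3(BJ)/def2-SVP in the gas phase. For the product side it gives a reaction energy of 18.4 kcal/mol in electronic energy between the minima at the two ends of the path at ωB97M-V/def2-TZVP//B3LYP-D3(BJ)/def2-SVP in the gas phase.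

Now the guesses, one at a time. On the height: the blind forecast of 44.0 kcal/mol for the barrier in electronic energy above the minimum at the reactant end of the path at ωB97M-V/def2-TZVP//B3LYP-D3(BJ)/def2-SVP in the gas phase came out 2.9 kcal/mol too low. On the position of the saddle point: the blind forecast that the transition state would be late holds: this is a late transition state. On the forming bond to the migrating oxygen: the blind forecast of 1.95 Å for C3-O1 at the transition state came out 0.41 Å too long. On the breaking bond: the forecast of 1.88 Å for C4-O1 came out 0.44 Å too short.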